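Start with the groups, and take the step as it stands on the board: `C[C:4](C)=[N+:5]=[N-:6].N#CC[N:8]=[CH2:9]>>C[C:4]1(C)[N:5]=[N:6][N:8](CC#N)[CH2:9]1`. On the left, C4 carries two methyl groups and no hydrogen, and it is double-bonded to N5. N5 bears the formal plus charge, and its neighbour N6, the terminal nitrogen, bears the formal minus charge. On the right, you have C9, a bare methylene end with two hydrogens, double-bonded to N8. What sits on N8? A methylene carrying a cyano group, so the cyano group stands one carbon away from N8.

As drawn, from left to right, this step is a 1,3-dipolar cycloaddition of a diazo compound to an imine.

Now read the other side of the arrow. Two bonds form, C4-C9 and N6-N8. Count the atoms of the chain that closes: C4, N5 and N6 from the left, N8 and C9 from the right. The drawn product has a ring of five atoms, with both methyl groups still on C4 and the cyano-bearing arm still on N8. In that drawing, C4-N5 drops to a single bond, and C9-N8 drops to a single bond. The formal charges on N5 and N6 are gone from the drawing.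

That much you can read with a pencil. The rest comes from the calculation. Unless something else is named, an energy here is an electronic energy at B3LYP-D3(BJ)/def2-SVP in the gas phase and a barrier is counted from the complex of the two partners. The bond orders are of Wiberg's kind, in the IAO basis.

Keep your eye on C4 and C9, and on N6 and N8, as you follow the path. The path has a single stage. Where does the transition state lie? The transition state lies at 41% of the stretch of the path in which the bonds change. What do you find at C4-C9 and N6-N8 there? At 41% of the stretch of the path in which the bonds change, the electronic energy at B3LYP-D3(BJ)/def2-SVP in the gas phase is 12.8 kcal/mol above the complex of the two partners, with C4-C9 at 2.08 Å (bond order 0.45), N6-N8 at 2.25 Å (0.28). How far have the bond changes come at that point? Judged by how far the bond changes have come at the transition state, 35% on average (under 40% early, over 60% late), the transition state is early; the per cent of the stretch says where it lies on the way, which is another measure.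

How high is the climb, then? The climb comes out as a 12.8 kcal/mol barrier at B3LYP-D3(BJ)/def2-SVP in the gas phase, in electronic energy, above the complex of the two partners, and beside it stands a 13.6 kcal/mol barrier at ωB97M-V/def2-TZVP//B3LYP-D3(BJ)/def2-SVP in the gas phase, in electronic energy, above the complex of the two partners.

Now look at C9 and N8 once more, each with its new partner, C4 and N6. How do the two new bonds stand further along the path? At 96% of the stretch of the path in which the bonds change, the electronic energy at B3LYP-D3(BJ)/def2-SVP in the gas phase is 17.8 kcal/mol below the complex of the two partners, with C4-C9 at 1.56 Å (bond order 0.96), N6-N8 at 1.52 Å (0.96).

From here, the path goes on beyond the point at 96% of that stretch: the energy there is still 6.5 kcal/mol above the minimum at the product end of the path. The step has a reaction energy of -24.3 kcal/mol at B3LYP-D3(BJ)/def2-SVP in the gas phase, in electronic energy, between the minima at the two ends of the path.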